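Student: Which bonds change in this step, and what stands on each side of it: `CO[C:11]1=[CH:7][C@@H:4]2[C:2](=O)[O:9][C@H:10]1[C:6](C(F)(F)F)=[CH:5]2>>O=[C:2]=[O:9].CO[c:11]1[cH:10][c:6](C(F)(F)F)[cH:5][cH:4][cH:7]1`?

Tutor: Take the left side, `CO[C:11]1=[CH:7][C@H:4]2[CH:5]=[C:6](C(F)(F)F)[C@@H:10]1[O:9][C:2]2=O`, and begin at the reacting atoms. C4 and C10 are the two bridgeheads of the bicycle, and each carries a hydrogen. C4 is bonded to C2, the carbonyl carbon of a lactone bridge, and C10 is bonded to O9, the ring oxygen of that bridge. The methoxy group stands on C11 and the trifluoromethyl group on C6, the two carbons flanking C10. As drawn, from left to right, this step is a retro-Diels-Alder loss of carbon dioxide from the bicyclic adduct of a 2-pyrone and an alkyne. The right side holds two molecules. The first, `O=[C:2]=[O:9]`, is carbon dioxide, made up of C2, its carbonyl oxygen and O9. The second, `CO[c:11]1[cH:7][cH:4][cH:5][c:6](C(F)(F)F)[cH:10]1`, is a benzene ring built from C4, C5, C6, C10, C11 and C7, with its two substituents meta to each other and C10 between them. Two bonds break: C4-C2 and C10-O9. With both gone, the lactone bridge is a separate molecule. No bond joins two atoms that were unbonded on the left. C2-O9, a single bond in the lactone, becomes a double bond in carbon dioxide. In the carbon ring, C4-C5, C4-C7, C6-C10 and C10-C11, all drawn single on the left, gain double-bond character. C5-C6 and C7-C11, drawn double on the left, become bonds of the benzene ring. Both drawn stereocentres, C4 and C10, are gone on the product side. The geometries, the harmonic frequencies and the energies all come from one level, B3LYP-D3(BJ)/def2-SVP in the gas phase; throughout this class one molecule becomes two; a reaction energy here is the product side's energy less the reactant side's, taken between the separate, relaxed molecules of the two sides. In electronic energy the reaction energy is -47.1 kcal/mol, with zero-point energy -49.5 kcal/mol: this step's correction comes to -2.4 kcal/mol. Every vibration keeps some energy even at absolute zero, its zero-point energy; two molecules made from one have fewer vibrations together than the one had. Over all 8,144 computed steps in which one molecule becomes two, whatever their class, none larger than 24 non-hydrogen atoms, the corrections centre on a median of -3.8 kcal/mol, with four in five between -5.0 kcal/mol and -2.4 kcal/mol; a step of an unknown class can go by this: take 3.8 kcal/mol off its electronic reaction energy, give or take 1.4 kcal/mol. Within the class, over 367 counted steps, the correction has its median at -2.1 kcal/mol; -2.4 kcal/mol to -1.6 kcal/mol holds four of five; the step told here stands at the lower end of that range. The class's rule gives a further step's reaction energy with zero-point energy as its electronic reaction energy less 2.1 kcal/mol, give or take 0.5 kcal/mol, as far as that range reaches from the median; what the margin covers is the correction's spread, not the error of a reaction energy. For this step the coarser estimate is -50.9 kcal/mol, the computed value -49.5 kcal/mol: 1.4 kcal/mol away, inside the coarser rule's margin of 1.4 kcal/mol. By the class's median, -47.1 kcal/mol less 2.1 kcal/mol, the estimate for this step is -49.2 kcal/mol: a gap of 0.3 kcal/mol to the computed -49.5 kcal/mol, inside the class's margin of 0.5 kcal/mol; on this step the class's rule is the closer of the two.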